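Question: how does the hydroxyl hydrogen of `Oc1cc[nH]c1` travel to the neighbouring ring carbon, where on the path does the transition state lie, and how high is the barrier?

Start from the structures as drawn. The reactant `c1[nH][cH:2][cH:7][c:5]1[OH:6]` is a five-membered ring that holds one nitrogen bearing a hydrogen. C5 is a ring carbon and carries the hydroxyl group, made of O6 and H6. C7 is the ring carbon next to C5 and bears one hydrogen of its own. C2 is joined to C7 on one side and to the ring nitrogen on the other. In the product `C1=[C:5]([O-:6])[CH2:7][CH+:2]N1` the former H6 sits on C7, which has become a methylene carbon, O6 is drawn with a negative charge and C2 with a positive one. So C7-H6 forms and O6-H6 breaks. O6 and C7 are both bonded to C5, so the moving hydrogen closes a ring of four atoms with O6, C5 and C7, and C2 lies outside that ring.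

From these structures the forecaster reasoned that a hydrogen bridging two atoms across a four-membered arrangement would have poor overlap and bent bonds. It reasoned that the charge-separated product would lie well above the reactant with nothing around it to steady the charges, so the barrier was expected to be very high. The forecaster argued that the bond to oxygen would have to lengthen before the hydrogen could reach the carbon, so the breaking was expected to run ahead of the forming. The forecaster pictured a genuinely bridged hydrogen at the top and guessed a central transition state. It expected a single transition state with no intermediate, so the path should run in one stage.

Now follow the path itself. Two conventions are needed: unless something else is named, an energy here is an electronic energy at B3LYP-D3(BJ)/def2-SVP in the gas phase, and a barrier is counted from the minimum at the reactant end of the path. In addition, by bond order is meant the Wiberg bond order in the IAO basis, by charge the IAO charge.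

Look at the place of H6 near the start of the stretch, where it is still attached to oxygen: 3% into the stretch of the path in which the bonds change, the electronic energy at B3LYP-D3(BJ)/def2-SVP in the gas phase stands at 31.4 kcal/mol above the minimum at the reactant end of the path; C7-H6 is 1.88 Å long (bond order 0.03), O6-H6 is 0.98 Å long (0.79).

The next thing to look at is the hydrogen when it stands between its two partners, at the top of the profile. There, 55% into that stretch the energy stands at 75.4 kcal/mol; C7-H6 is 1.38 Å long (bond order 0.44), O6-H6 is 1.45 Å long (0.30). This top is the saddle point, as the transition state lies at 55% of the stretch of the path in which the bonds change. On its position: the blind forecast that the transition state would be central holds: judged by how far the bond changes have come, the transition state is central.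

How are the two bonds to H6 timed? For the bond to carbon, C7-H6 is half changed at 57% of the stretch of the path in which the bonds change. For the bond to oxygen, O6-H6 is half changed at 45% of that stretch. As to the sequence, the blind forecast that O6-H6 would change before C7-H6 along the path has the numbers leaning in its favour: they put O6-H6 ahead, though not by enough on every measure for a firm call.

The forecast that the path would run in one stage holds: the path runs in one stage.

What remains is the height. The path's own profile yields a 75.4 kcal/mol barrier in electronic energy above the minimum at the reactant end of the path at B3LYP-D3(BJ)/def2-SVP in the gas phase. A single-point energy on the same geometries comes out as a 78.1 kcal/mol barrier in electronic energy above the minimum at the reactant end of the path at ωB97M-V/def2-TZVP//B3LYP-D3(BJ)/def2-SVP in the gas phase. Concerning the height, the blind forecast of 55.0 kcal/mol for the barrier in electronic energy above the minimum at the reactant end of the path at B3LYP-D3(BJ)/def2-SVP in the gas phase was 20.4 kcal/mol too low.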